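`Brc1ccc([C@@H:1]2[CH:6]=[CH:8][O:7]2)cc1`

The bonds to settle are O7-C1, O7-C8, C6-C1 and C8-C6, all of them in this reaction: `Brc1ccc([C@@H:1]2[CH:6]=[CH:8][O:7]2)cc1>>Brc1ccc(/[CH:1]=[CH:6]\[CH:8]=[O:7])cc1`. The step drawn here, read from left to right, is a four-electron ring opening of a 2H-oxete.

The reactant has a four-membered ring of three carbons and one oxygen, with C1, C6, C8 and O7 in that order around the ring and O7 joined back to C1. C1 is the saturated ring carbon. It bears one hydrogen and a phenyl ring with a bromine para to the point of attachment, and it is a stereocentre as drawn. C6 and C8 share the double bond of the ring, and each bears one hydrogen. O7 bears nothing beyond its two ring bonds, one to C1 and one to C8.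

Now the changes. O7-C1 breaks, and it is the one bond lost outright. No bond forms between atoms that were apart in the reactant. O7-C8 rises to a double bond, C6-C1 rises to a double bond, and C8-C6 drops to a single bond. Those three bonds stay between the same pairs of atoms. Every hydrogen stays on its carbon, and the bromine-bearing phenyl ring stays on C1.

The product is an open chain. New in it are an aldehyde group, where C8 bears its hydrogen and a double bond to O7, and a double bond between C6 and C1, where C1 bears the phenyl ring and a hydrogen. That double bond is drawn cis, with the phenyl ring and C8 on the same side, and the stereocentre at C1 is gone.

Counted from the reactant at its lowest located minimum; in this class one molecule passes through the saddle point; all at B3LYP-D3(BJ)/def2-SVP, geometries and harmonic frequencies too, as an ideal gas at 298.15 K and 1 atm. From electronic to Gibbs free energy a barrier adds three changes: zero-point energy, thermal enthalpy, and entropy times minus the temperature. In electronic energy 23.8 kcal/mol, in free energy 22.6 kcal/mol: this reaction's correction comes to -1.2 kcal/mol. 212 reactions of the class are counted: their median correction is -1.9 kcal/mol, and four of five run from -2.6 kcal/mol to -1.0 kcal/mol; here it lies inside that range. What to try on a further reaction of the class: take off 1.9 kcal/mol, allow a margin of 0.9 kcal/mol; at least four cases in five stayed inside that. What the median correction gives here, 21.9 kcal/mol, misses the computed 22.6 kcal/mol by 0.7 kcal/mol: inside the margin.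

How often such an estimate holds was counted on some computed cases of the class; for further cases it may hold less often.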